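`C[C:9](=O)[C:1](=O)[C:4](C)=[CH2:2]`

The bonds of this step change within a ring of four atoms: C9, C1, C4 and C2. The reactant `C[C:9](=O)[C:1](=O)[C:4](C)=[CH2:2]` carries two neighbouring carbonyl groups. C9 is the carbonyl carbon of the acetyl group, C1 is the second carbonyl carbon, C4 is the alkene carbon that bears a methyl group, and C2 is the terminal methylene carbon. In the product `C[C:9](=O)[CH2:2][C:4](C)=[C:1]=O` the acetyl group sits on C2, and C1 is the central carbon of a ketene unit. Setting the two drawings side by side gives the list of changes. C1-C9 breaks and C9-C2 forms. C1-C4 rises to a double bond, and C4-C2 drops to a single bond. The acetyl group thus changes its place from one terminus of the three-carbon unit C1, C4, C2 to the other, while the double bond changes sides. Both oxygen atoms and both methyl groups keep their neighbours.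

What does the one saddle point look like? How long are the two bonds to C9 there? The calculation gives a geometry in which C1-C9 at the transition state, 1.95 Å, is shorter than C9-C2, 2.02 Å. How much bonding does C9 hold to each of its two partners at these distances? Here by bond order is meant the Wiberg bond order in the IAO basis, by charge the IAO charge, at B3LYP-D3(BJ)/def2-SVP on the data set's geometries. The calculation gives a C9-C2 bond order of 0.44 at the transition state and a C1-C9 bond order of 0.40. Expressed as shares of the whole change, C9-C2 has made 45% of its change in bond order, and C1-C9 has made 56% of its change in bond order. What has become of the two bonds in the carbon backbone? The calculation finds a C1-C4 bond order of 1.17 and a C4-C2 bond order of 1.24. Does the saddle point look like the reactant or like the product? On the average of the shares, the two forming and breaking bonds have made 51% of their change in bond order on average at the transition state, and the transition state is central. How evenly the changes in the forming and breaking bonds are spread is answered by a synchronicity of 0.90 at the transition state.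

How is the charge spread over the acetyl carbon and its two partners? The calculation gives a charge of 0.34 e on C9 at the transition state, a charge of 0.31 e on C1 and a charge of -0.37 e on C2.

What does a four-membered arrangement with two partial bonds to one carbon cost? For the energies, the level is B3LYP-D3/TZVP in the gas phase and the energies are given in electronic energy, unless something else is named; a barrier is counted from the reactant as the data set optimised it on its own. The energies are the RGD1 data set's own, at B3LYP-D3/TZVP; the set assigned the saddle point to this reaction with a trained classifier and reports no path followed from it at a DFT level; bond orders and charges are ours, at B3LYP-D3(BJ)/def2-SVP on the data set's geometries. The calculation gives a barrier of 67.8 kcal/mol in electronic energy at B3LYP-D3/TZVP in the gas phase (above the reactant as the data set optimised it on its own). How do the diketone and the ketene compare? The calculation yields a reaction energy in electronic energy at B3LYP-D3/TZVP in the gas phase (between the molecules of the two sides, each as the data set optimised it on its own) that comes to 2.0 kcal/mol. For the way back, the calculation gives a reverse barrier in electronic energy at B3LYP-D3/TZVP in the gas phase (above the product as the data set optimised it on its own) that comes to 65.8 kcal/mol.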